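`CC(=O)[C:4](C)=[N+:2]=[N-:5].CN(C)C(=O)[C:6]#[N:7]`

Which of the bonds among C4, N2, N5, C6 and N7 have to be made, and which broken, in `CC(=O)[C:4](C)=[N+:2]=[N-:5].CN(C)C(=O)[C:6]#[N:7]>>CC(=O)[C@:4]1(C)[N:2]=[N:5][N:7]=[C:6]1C(=O)N(C)C`? The step drawn here, read from left to right, is a 1,3-dipolar cycloaddition of a diazo compound to a nitrile.

C4-C6 forms and N5-N7 forms. No bond breaks as drawn: C4-N2 drops to a single bond and C6-N7 drops to a double bond. N2-N5 is drawn as a double bond on both sides of the arrow.

What does the diazo compound bring to these bonds? In `CC(=O)[C:4](C)=[N+:2]=[N-:5]` the chain runs from C4 through N2 to N5, with double bonds between its neighbouring atoms. N2 carries the formal positive charge and N5 the formal negative charge. N5 is the end of the chain and is bonded to nothing else. C4 holds no hydrogen: it bears a methyl group and an acetyl group, and the carbonyl carbon of the acetyl group is attached directly to it.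

What does the nitrile bring? In `CN(C)C(=O)[C:6]#[N:7]` a triple bond joins C6 and N7, and N7 is the end of the group. C6 holds no hydrogen. It bears the carbonyl carbon of a dimethylamide group, whose nitrogen carries the two methyl groups.

Which atoms pair up? C4 pairs with C6, and N5 pairs with N7.

What is new in `CC(=O)[C@:4]1(C)[N:2]=[N:5][N:7]=[C:6]1C(=O)N(C)C`? The product has a five-membered ring of C4, N2, N5, N7 and C6, with its three nitrogens in a row, and it carries no formal charges. C4 is now a stereocentre as drawn, bearing the methyl group, the acetyl group, N2 and C6. C6 bears the dimethylamide group and a double bond to N7.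

The geometries come from B3LYP-D3(BJ)/def2-SVP; the barriers, electronic energies in the gas phase, count from the separated molecules. From B3LYP-D3(BJ)/def2-SVP to ωB97M-V/def2-TZVP this step's barrier goes from 14.7 kcal/mol to 17.7 kcal/mol: by +3.0 kcal/mol. Eight of ten of the 44 steps of its class computed alike show a move between +2.9 kcal/mol and +6.3 kcal/mol, with a median of +3.5 kcal/mol: this step lies inside that span. The barrier at B3LYP-D3(BJ)/def2-SVP with the class's median added came within 2.8 kcal/mol of the barrier at ωB97M-V/def2-TZVP in eight of ten or more of these steps: allow for as much on a next step of the class. On this step itself 14.7 kcal/mol with the median added gives 18.2 kcal/mol, 0.5 kcal/mol from the 17.7 kcal/mol at ωB97M-V/def2-TZVP: within that allowance; with nothing added the two barriers lie 3.0 kcal/mol apart; this step is itself among the 44 steps counted.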